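At the reactant end of the path no bond has begun to change, and the step as a whole is drawn as `C[C@@H:3](C1CC1)[CH2:8][O:9][CH:5]=[O:2]>>C[C:3](C1CC1)=[CH2:8].[O:9]=[CH:5][OH:2]`. As drawn, from left to right, this step is an ester pyrolysis (syn elimination of an acid from a carboxylic or carbonic ester).

What is the starting molecule? It is `C[C@H:3]([CH2:8][O:9][CH:5]=[O:2])C1CC1`, a formate ester. Its chain runs from C3 through the methylene carbon C8 to the ester oxygen O9, and on to the formyl carbon C5, which is double-bonded to the carbonyl oxygen O2. H3 is bonded to C3.

What do the reacting atoms bear? C3 is a tertiary carbon and, as drawn, a stereocentre: besides H3 and C8 it holds a methyl group and a cyclopropyl group, whose three-membered ring is joined directly to C3. C8 carries two hydrogens beside its bonds to C3 and O9. C5 carries one hydrogen of its own, and no alkyl group, as the acid part of the ester is a formate.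

Which bonds change? One bond forms: H3-O2, as H3 passes from C3 to the carbonyl oxygen. Two bonds break: H3-C3 and C8-O9. Three others change their order: C3-C8 rises to a double bond, O9-C5 rises to a double bond, and C5-O2 drops to a single bond. The methyl group, the cyclopropyl group and the hydrogen on C5 stand outside this list.

What comes out at the far end? Two molecules leave the path. One is `[CH2:8]=[C:3](C)C1CC1`, an alkene with a methylene end at C8, and with the methyl group and the cyclopropyl group both on C3, which is a stereocentre no longer. The other is `[O:9]=[CH:5][OH:2]`, formic acid. In it O9 is the carbonyl oxygen, and O2 is the hydroxyl oxygen bearing the former H3, so the two oxygens have exchanged their roles.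

Which atoms take part at the saddle point between these ends? H3, O2, C5, O9, C8 and C3 form there a ring of six atoms.

How far along the path does that saddle point lie, and where does this step stand among its like?

At B3LYP-D3(BJ)/def2-SVP in the gas phase: electronic energies, counted from the minimum at the reactant end of the path; a bond's progress is the share made of its change in Wiberg bond order between the path's two ends. 49.1 kcal/mol up to the saddle point, +8.6 kcal/mol from end to end of the path. The saddle point in numbers: H3-O2 1.36 Å (bond order 0.33), H3-C3 1.28 Å (bond order 0.48) and C8-O9 2.04 Å (bond order 0.35). On the mean the three forming and breaking bonds have come 51% of their way at the saddle point; the 208 steps of its class computed alike show a median of 53%, eight of ten between 50% and 55%: this step lies at the lower edge of that span, within a point of its end. Up to a reaction energy of +8.8 kcal/mol, their median, these steps make up the less uphill half, with saddle points at a median of 52%; the other half at 53%: within a point of each other: in this class the two halves do not part; this step is of the less uphill half. Its class beside two others computed alike, in the order of their median reaction energies; each gives that median and the median of how far the bonds have come at the saddle points: 69 steps of the kind a 1,3-dipolar cycloaddition of a nitrile ylide to an alkyne: -89.7 kcal/mol, 17%; 97 steps of the kind a ring closure of an N-acyl nitrile imine to a 1,3,4-oxadiazole: -31.8 kcal/mol, 16%; this step's own class, 208 steps: +8.8 kcal/mol, 53%. In this step's class the bonds have come within 3 points of the class's median in eight of ten or more of the steps: so much to allow for on a next step of the class. At the more reliable ωB97M-V/def2-TZVP the median reaction energy for the ring closure of an N-acyl nitrile imine to a 1,3,4-oxadiazole would be about -41 kcal/mol in place of -31.8 kcal/mol.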